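The bonds to make and the bonds to give up, named by atom label, can be read straight off the drawing: `C[N-:4][N+:2]#[C:5]C(F)(F)F.C[Se][CH:9]=[CH2:3]>>C[Se][C@H:9]1[N:4](C)[N:2]=[C:5](C(F)(F)F)[CH2:3]1`. The step drawn here, read from left to right, is a 1,3-dipolar cycloaddition of a nitrile imine to an alkene. Two bonds have to be made, C5-C3 and N4-C9, and no bond is lost outright. C5-N2 is a triple bond on the left of the drawing and a double bond on the right, and C3-C9 drops to a single bond.

The reacting chain of the first molecule, `C[N-:4][N+:2]#[C:5]C(F)(F)F`, runs N4, N2, C5. N4 carries a methyl group and the formal negative charge. N2 carries the formal positive charge and is singly bonded to N4. C5 is triple-bonded to N2 and carries a trifluoromethyl group. The second molecule, `[CH2:3]=[CH:9][Se]C`, is a two-carbon alkene with a selenium substituent. C9 carries one hydrogen and the selenium atom, which in turn carries a methyl group, and C3 is the bare methylene end.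

The drawing pairs the ends of the chain with the ends of the alkene in one definite way. The carbon with the trifluoromethyl group joins the methylene end, and the nitrogen with the methyl group joins the carbon with the selenium. The selenium substituent stays on C9 throughout, and the trifluoromethyl group stays on C5.

What is new in `C[Se][C@@H:9]1[CH2:3][C:5](C(F)(F)F)=[N:2][N:4]1C` is a five-membered ring holding both nitrogens and three carbons, with the two formal charges gone. C9 is now a stereocentre, drawn as one configuration.

Geometries from B3LYP-D3(BJ)/def2-SVP; on them electronic energies in the gas phase, barriers from the complex of the two partners. The two molecules first bind to a complex that lies 7.9 kcal/mol below them at B3LYP-D3(BJ)/def2-SVP; from the separated molecules the saddle point stands at 0.0 kcal/mol: the barriers here count from the complex, where the climb starts. One caution: in a basis of this size each partner borrows the other's basis functions once the two are close, which lowers the complex and the transition state by a few kcal/mol against the separated molecules (basis-set superposition). At B3LYP-D3(BJ)/def2-SVP this step's barrier is 7.9 kcal/mol, at ωB97M-V/def2-TZVP 11.5 kcal/mol: a move by +3.6 kcal/mol. Of its class 285 steps are computed alike: for them that move has a median of +1.8 kcal/mol, and eight of ten lie between +0.5 kcal/mol and +3.1 kcal/mol: this step lies over the upper end of that span. The barrier at B3LYP-D3(BJ)/def2-SVP with the class's median added came within 1.3 kcal/mol of the barrier at ωB97M-V/def2-TZVP in eight of ten or more of these steps: allow for as much on a next step of the class. This step's own sum, 9.7 kcal/mol, misses its barrier at ωB97M-V/def2-TZVP by 1.8 kcal/mol: more than the allowance; with nothing added the two barriers lie 3.6 kcal/mol apart; this step is itself among the 285 steps counted.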